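I begin with the forecaster. It could see the structures and the bonds that change. It could see no number of the calculation. I take the same view of the step: `c1(-[c:5]2ccc(Br)[c:7]([O:9][C:4](C)(C)[CH:8]=[CH2:2])[cH:6]2)c2c(N)ncnc2n(C2Cc3ccccc3C2)n1>>c1([C:5]2[C@H:6]([C:7](C(Br)=CC=2)=[O:9])[CH2:2][CH:8]=[C:4](C)C)nn(C2Cc3ccccc3C2)c2c1c(ncn2)N`. In kind, the step is a Claisen rearrangement of an allyl aryl ether.

I read the reactant atom by atom. C4 carries two methyl groups, the vinyl carbon C8 and the ether oxygen O9. C2 is the terminal carbon of that vinyl group. O9 sits on the ring carbon C7. One neighbour of C7 bears bromine and the other is C6. C6 holds a hydrogen and joins C5, which carries the fused ring system. Now the product. C2-C6 forms and C4-O9 breaks. O9-C7 becomes double. C8-C4 rises to a double bond, and C2-C8 becomes a single bond. C6 is a saturated ring carbon in the product, and C7 is a ketone carbon.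

Now the forecast. The forecaster reasoned that the transition state had to pay for a partial loss of the ring's aromatic character. It thought the two methyl groups on C4 would weaken the bond to oxygen. It argued that they would also stabilise a partial positive charge on the allyl fragment. The bromine should give a small further help. The group on C5 should resist the incoming C2, though its conjugation might offset part of the cost. The forecaster expected a lowered barrier from these effects. It pictured a loose transition state with both partial bonds long. C4-O9 should be strongly stretched. C2-C6 should remain long, given the ring's resistance to attack and the group beside C6.

I turn to the calculation. The origin of coordinates and energies is a neural network potential named OrbMol v2. The measure is gas-phase electronic energy, from the path's first minimum, save where noted.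

I compare the two sides of the step. This step carries a reaction energy that comes to 6.9 kcal/mol from one end of the path to the other. Now the height. The step faces a barrier of 32.5 kcal/mol. The blind guess of 30.0 kcal/mol for the barrier ended up 2.5 kcal/mol too low. One initial conformer lies behind the barrier.

Next, the breaking bond. The calculation gives a C4-O9 length of 1.46 Å at the reactant end. The saddle point has C4-O9 of length 2.16 Å in the transition structure. The guess of 2.38 Å for C4-O9 came out 0.22 Å too long.

I want the other bonds as well. The bond orders are Wiberg values, computed with GFN2-xTB. On the oxygen side I read a C4-O9 bond order of 0.24 in the transition structure and an O9-C7 bond order of 1.47. In the three-carbon chain I read a C8-C4 bond order of 1.40 and a C2-C8 bond order of 1.49. The ring bonds at C6 show a C7-C6 bond order of 1.19 and a C6-C5 bond order of 1.24.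

Now the new bond. Its computed order is a C2-C6 bond order of 0.33. The product has C2-C6 measuring 1.57 Å at the product end of the path. The computed saddle point has a C2-C6 length of 2.19 Å at the transition state. The guess of 2.45 Å for C2-C6 proved 0.26 Å too long. The potential was fitted to ωB97M-V with def2-TZVPD. To agree with DFT on steps of this kind, the energy of the saddle point was lowered by three tenths of a kcal/mol.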